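`[CH:2]#[N+:8][O-:7].COc1ccc(C[C:1]#[CH:6])cc1>>COc1ccc(C[c:1]2[cH:2][n:8][o:7][cH:6]2)cc1`

`Cl[C:2]#[N+:8][O-:7].COc1ccc(C[C:1]#[CH:6])cc1>>COc1ccc(C[c:1]2[c:2](Cl)[n:8][o:7][cH:6]2)cc1`

The two reactions drawn here belong to one class: read from left to right, each is a 1,3-dipolar cycloaddition of a nitrile oxide to an alkyne. Both reactions use one and the same alkyne, a terminal one: C6 carries a hydrogen atom and is triple-bonded to C1, and C1 carries a methylene group that links the alkyne to a six-membered benzene ring. That ring holds a methoxy group para to the methylene group. The reacting atoms of this partner are C1 and C6; the methylene group, the benzene ring and the methoxy group stand outside the bond changes as drawn. The other partner is a nitrile oxide, a chain of the atoms C2, N8 and O7: C2 is triple-bonded to N8, which carries a formal positive charge, and N8 is single-bonded to O7, which carries a formal negative charge. In the hydrogen member and the chloro member alike, two bonds form: C2-C1 and O7-C6. No bond breaks: C2-N8 and C1-C6, triple bonds in the reactants, stand as ring bonds in the product, and N8-O7 also lies in that ring. Its five atoms run C1, C2, N8, O7, C6 and back to C1. The one group that is changed sits on C2: the hydrogen member has a hydrogen atom there, the chloro member a chlorine atom. C2 is itself a reacting atom, the one that gains the new bond to C1. The product of each member is an isoxazole: the ring keeps the hydrogen atom on C6 and bears the methylene-linked methoxyphenyl group on C1, with C2 holding the group it brought.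

Both members' barriers are counted from the separated molecules; the numbers compared are barriers at B3LYP-D3(BJ)/def2-SVP in the gas phase; the geometries come from B3LYP-D3(BJ)/def2-SVP for both kinds of energy, the harmonic frequencies from the same level; which barrier is the lower is said only for gaps over 1.0 kcal/mol; a free energy here means 298.15 K and an ideal gas at 1 atm for every molecule; at the saddle point the two molecules move as one: of two molecules' translation and rotation only one molecule's is left, and the free energy counts that loss where the electronic energy does not. The hydrogen member comes to a barrier of 11.3 kcal/mol in electronic energy, the chloro member to one of 5.0 kcal/mol: the chloro member has the lower barrier, by 6.3 kcal/mol. In free energy, the hydrogen member has a barrier of 23.7 kcal/mol and the chloro member one of 19.7 kcal/mol, a gap of 4.0 kcal/mol with the chloro member as the lower. The hydrogen member's barrier moves by +12.4 kcal/mol from electronic energy to free energy, the chloro member's by +14.7 kcal/mol; with its sign, as the chloro member's barrier less the hydrogen member's, the gap reads -6.3 kcal/mol and then -4.0 kcal/mol: a move of 2.3 kcal/mol. With 182 pairs of 139 reactions of this class counted, the sizes of the moves have these medians: 12.2 kcal/mol for a barrier, 0.6 kcal/mol for a gap; for eight of ten gaps the move is 1.2 kcal/mol or less; of the 99 pairs whose gap is called in electronic energy, the order in free energy is the same in 81, the reverse in 1 and too close to call in 17; the count takes in this pair too. Where a further pair of the class comes in, carry the gap over from electronic energy to free energy unchanged and allow 1.2 kcal/mol, which covers eight cases of ten; a single barrier is another matter: its median move, 12.2 kcal/mol, is at least twice the gap's, 0.6 kcal/mol; these numbers are on the change of the kind of energy alone, not on how true the harmonic treatment is. The gap of this pair moves by 2.3 kcal/mol, which lies beyond the 1.2 kcal/mol that covers eight cases of ten; the order of the two holds, with the chloro member the lower in electronic energy as in free energy.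

How often such an estimate holds was counted on some computed cases of the class; for further cases it may hold less often.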